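Two bonds have to break in `O=[C:4]1[C@@H:9]2C[C@@H](c3c(F)c(F)c(F)c(F)c3F)[C@@H:6]([CH:1]=[CH:5]2)[O:8]1>>O=[C:4]=[O:8].Fc1c(F)c(F)c([C@@H]2C[CH:9]=[CH:5][CH:1]=[CH:6]2)c(F)c1F`: C9-C4 and C6-O8. As drawn, from left to right, this step is a retro-Diels-Alder loss of carbon dioxide from the bicyclic adduct of a 2-pyrone and an alkene. The reactant is a bridged lactone. C9 and C6 are its bridgehead carbons, each with one hydrogen, and three bridges join them. One bridge is the lactone link: C9 is bonded to the carbonyl carbon C4, C4 to the ring oxygen O8, and O8 to C6. Another bridge is the alkene, with C5 on C9 and C1 on C6. The third bridge is a saturated pair of carbons: a methylene on C9, and on C6 a ring carbon that carries one hydrogen and a pentafluorophenyl group. Any two bridges make up a six-membered ring with C9 and C6. Once C9-C4 and C6-O8 are broken, C4, O8 and the carbonyl oxygen form carbon dioxide, and O8-C4 rises to a double bond. The other product is a cyclohexadiene. In it, C9-C5 and C1-C6 each rise to a double bond and C5-C1 drops to a single bond, which gives a conjugated diene. C9 now bears its hydrogen, C5 and the methylene; C6 bears its hydrogen, C1 and the carbon with the pentafluorophenyl group. B3LYP-D3(BJ)/def2-SVP, gas phase, for energies, geometries and harmonic frequencies alike; in this class one molecule passes through the saddle point, and both barriers count from the reactant at its lowest located minimum. Zero-point energy is what a molecule's vibrations keep at absolute zero; a barrier takes in its change from starting point to saddle point. With zero-point energy the barrier of this step reads 29.1 kcal/mol, in electronic energy 31.7 kcal/mol: they differ by the correction, -2.6 kcal/mol. Counted over 413 of the class's steps, the correction has a median of -2.6 kcal/mol; the middle four fifths reach from -2.7 kcal/mol to -2.4 kcal/mol; the step told here lies inside that range. To estimate a further step of this class, take 2.6 kcal/mol off its electronic barrier and expect to be within 0.2 kcal/mol, as for at least four in five counted steps. Here: 31.7 kcal/mol less 2.6 kcal/mol leaves 29.1 kcal/mol, against 29.1 kcal/mol computed: 0.0 kcal/mol apart, inside the margin.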